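Which groups sit on the reacting atoms of `C[C:7]#[CH:3].CC(=O)OC[S:9][OH:2]>>CC(=O)OC[S@@:9](/[CH:3]=[CH:7]/C)=[O:2]`? C7 carries a methyl group, C3 carries a hydrogen, and a triple bond joins the two. S9 carries a methylene group, itself bonded to the oxygen of an acetate, and O2 carries H2. The step drawn here, read from left to right, is a syn addition of a sulfenic acid to an alkyne over five centres, giving the vinyl sulfoxide.

What stands on each side? The left side holds two molecules: propyne, `C#CC`, and the sulfenic acid, `CC(=O)OCSO`. The right side holds one molecule, the vinyl sulfoxide `C/C=C/[S@@](=O)COC(C)=O`.

Which bonds are new, and which are gone? Two bonds form, C3-S9 and C7-H2. One breaks, O2-H2, as H2 passes from O2 to C7. C7-C3 is drawn triple on the left and double on the right. The bond between sulfur and oxygen is drawn single on the left and double on the right.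

What do the reacting atoms carry on the product side? C3 carries S9 and its hydrogen. C7 carries the methyl group and the former H2. Across the double bond, as drawn, S9 and the methyl group stand on opposite sides. S9 carries O2, C3 and the methylene group, and its configuration is drawn as defined.

Electronic energies in the gas phase are used throughout; the geometries come from B3LYP-D3(BJ)/def2-SVP and stay the same at both levels; a reaction energy is the difference between the separate, relaxed molecules of the two sides. From B3LYP-D3(BJ)/def2-SVP to ωB97M-V/def2-TZVP this step's reaction energy goes from -18.9 kcal/mol to -23.1 kcal/mol: a shift of -4.2 kcal/mol. For this class (339 counted steps), shifts run from -5.1 kcal/mol to -2.8 kcal/mol in eight cases of ten, with a median of -4.4 kcal/mol; this step, one of those counted, lies inside that span. Given a further step of the class, the reaction energy at ωB97M-V/def2-TZVP is estimated as the one at B3LYP-D3(BJ)/def2-SVP less 4.4 kcal/mol, with a margin of 1.6 kcal/mol, as far as that span reaches from the median; the margin tells how well the one level can stand in for the other in this class, not how accurate either is. Applied to this step, the rule turns -18.9 kcal/mol into -23.3 kcal/mol (less 4.4 kcal/mol); the value computed at ωB97M-V/def2-TZVP is -23.1 kcal/mol; the two values lie 0.2 kcal/mol apart, inside the margin; taken over unchanged, the value at B3LYP-D3(BJ)/def2-SVP would lie 4.2 kcal/mol from the one at ωB97M-V/def2-TZVP.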